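`C[Si](C)(C)[C:4]1=[C:8](C#N)[C@H:6]2O[C@@H:9]1[CH:3]=[CH:7]2`

The trimethylsilyl group sits on C4 and the cyano group on C8, and these two carbons share a ring double bond. C4 is bonded to the bridgehead C9, and C8 to the bridgehead C6. Both bridgeheads carry the bridging oxygen, and each is also joined to one end of the second double bond: C9 to C3, and C6 to C7. The step as drawn is `C[Si](C)(C)[C:4]1=[C:8](C#N)[C@H:6]2O[C@@H:9]1[CH:3]=[CH:7]2>>C[Si](C)(C)[C:4]#[C:8]C#N.o1[cH:6][cH:7][cH:3][cH:9]1`. As drawn, from left to right, this step is a retro-Diels-Alder loss of an alkyne from a 7-oxanorbornadiene to a furan. Bonds C6-C8 and C9-C4 break. In the same step C7-C3 drops to a single bond, C6-C7 and C3-C9 rise to double bonds, and C4-C8 rises to a triple bond.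

The forecaster reasoned that the tight bicyclic frame would open readily. It expected the furan to recover the stabilisation given up in the forward addition. Turning a ring alkene into a triple bond should cost energy, though. The forecaster thought the cyano and silyl groups would soften that cost by stabilising the free alkyne. It concluded that the cost would still leave the products above the reactant. The forecaster judged the furan adduct fragile, and it expected the barrier to reflect that.

How high is the climb? For the energies that come next, the level is ωB97M-V/def2-TZVP//B3LYP-D3(BJ)/def2-SVP in the gas phase, the energies are given in electronic energy and a barrier is counted from the reactant at its lowest located minimum, unless something else is named. The calculation arrives at a barrier of 32.9 kcal/mol in electronic energy above the reactant at its lowest located minimum at ωB97M-V/def2-TZVP//B3LYP-D3(BJ)/def2-SVP in the gas phase. The blind forecast of 27.0 kcal/mol for the barrier in electronic energy above the reactant at its lowest located minimum at ωB97M-V/def2-TZVP//B3LYP-D3(BJ)/def2-SVP in the gas phase lies 5.9 kcal/mol under the calculated value.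

That is the bare electronic figure, and the saddle point has other honest numbers. Next in line stands a barrier of 30.8 kcal/mol in electronic energy with zero-point energy above the reactant at its lowest located minimum at ωB97M-V/def2-TZVP//B3LYP-D3(BJ)/def2-SVP in the gas phase. The enthalpy of activation is the heat content of the saddle point minus that of the reactant, with vibrations and thermal motion counted in. For this step the heat balance comes to a barrier of 31.3 kcal/mol in enthalpy above the reactant at its lowest located minimum at ωB97M-V/def2-TZVP//B3LYP-D3(BJ)/def2-SVP in the gas phase. Going on to the quantity a chemist plans with, the step needs a barrier of 30.0 kcal/mol in free energy (harmonic, 1 atm) above the reactant at its lowest located minimum at ωB97M-V/def2-TZVP//B3LYP-D3(BJ)/def2-SVP in the gas phase. A new standard state then gives a barrier of 30.0 kcal/mol in free energy (harmonic, 1 M) above the reactant at its lowest located minimum at ωB97M-V/def2-TZVP//B3LYP-D3(BJ)/def2-SVP in the gas phase.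

Now the choice of method. One set of structures, the saddle point and the minima on both sides as optimised at B3LYP-D3(BJ)/def2-SVP, gives a barrier in electronic energy above the reactant at its lowest located minimum in the gas phase of 26.6 kcal/mol at B3LYP-D3(BJ)/def2-SVP, 27.3 kcal/mol at B3LYP-D3(BJ)/6-31G(d), 25.0 kcal/mol at B3LYP-D3(BJ)/def2-TZVP, 30.7 kcal/mol at PBE0-D3(BJ)/def2-TZVP and 32.9 kcal/mol at ωB97M-V/def2-TZVP.

Solvent comes last. First, going from the gas phase to the SMD (solvation model based on density) continuum model of acetonitrile at B3LYP-D3(BJ)/def2-SVP, in electronic energy, moves the barrier, counted from the reactant at its lowest located minimum, by 0.3 kcal/mol: the two values count as about the same. Then, going from the gas phase to the SMD (solvation model based on density) continuum model of toluene at B3LYP-D3(BJ)/def2-SVP, in electronic energy, moves the barrier, counted from the reactant at its lowest located minimum, by 0.4 kcal/mol: the two values count as about the same.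

Where does the step lead? The step costs a 6.6 kcal/mol reaction energy in electronic energy between the minima at the two ends of the path at ωB97M-V/def2-TZVP//B3LYP-D3(BJ)/def2-SVP in the gas phase. Full separation costs a 10.8 kcal/mol reaction energy in electronic energy between the separate, relaxed molecules of the two sides at ωB97M-V/def2-TZVP//B3LYP-D3(BJ)/def2-SVP in the gas phase. The blind forecast of 6.0 kcal/mol for the reaction energy in electronic energy between the separate, relaxed molecules of the two sides at ωB97M-V/def2-TZVP//B3LYP-D3(BJ)/def2-SVP in the gas phase lies 4.8 kcal/mol under the calculated value.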